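Which bonds have to be made and broken to get from the left side to the right side of `C[Si](C)(C)O[C@H:2]1[CH:7]=[CH:5][O:3]1>>C[Si](C)(C)O/[CH:2]=[CH:7]/[CH:5]=[O:3]`?

The step drawn here, read from left to right, is a four-electron ring opening of a 2H-oxete.

The bond that has to break is O3-C2, and it is the one bond lost outright. No pair of atoms that stands apart on the left ends up bonded on the right, so nothing has to be made from scratch: the other three changes are among bonds already drawn. O3-C5 rises to a double bond, C7-C2 rises to a double bond, and C5-C7 drops to a single bond.

Now look at the reactant. Its ring has four atoms: C2, C7, C5 and O3, joined in that sequence, with O3 bonded back to C2. C5 and C7 each carry one hydrogen and share the double bond of the ring. O3 is the ring oxygen, single-bonded to C5 and to C2. C2 is the saturated ring carbon and a stereocentre as drawn. It bears a hydrogen and, outside the ring, an oxygen that carries the trimethylsilyl group. That oxygen and its silicon stay bonded on both sides of the arrow, and the product is an isomer of the reactant.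

The product is an open chain. What is new in it is an aldehyde at C5, with O3 as its carbonyl oxygen, and a C7-C2 double bond drawn E, with the silyloxy oxygen on C2, which is no longer a stereocentre.

Counted from the reactant at its lowest located minimum: electronic energies, gas phase, geometries from B3LYP-D3(BJ)/def2-SVP throughout. This step's barrier is 9.8 kcal/mol at B3LYP-D3(BJ)/def2-SVP and 8.8 kcal/mol at B3LYP-D3(BJ)/def2-TZVP: it moves by -1.0 kcal/mol. Its class, 206 steps computed alike, has a median of -1.8 kcal/mol for that change, with eight of ten from -2.4 kcal/mol to -1.3 kcal/mol: this step lies over the upper end of that span. In eight of ten or more of these steps the class's median, added to the barrier at B3LYP-D3(BJ)/def2-SVP, gave the barrier at B3LYP-D3(BJ)/def2-TZVP to within 0.6 kcal/mol: on a next step of the class computed alike allow for that much. For this step the sum is 8.0 kcal/mol and the barrier at B3LYP-D3(BJ)/def2-TZVP 8.8 kcal/mol: 0.8 kcal/mol apart, outside the allowance.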